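`COc1cccc([N+:2]([BH3-:1])=[C:8](C)C)c1>>COc1cccc([N:2]([BH2:1])[CH:8](C)C)c1`

`C[C:8](C)=[N+:2](Cc1ccccc1)[BH3-:1]>>C[CH:8](C)[N:2](Cc1ccccc1)[BH2:1]`

Read from left to right, both reactions drawn here are of one class: each is a hydride shift from boron to carbon in the Lewis adduct of a borane and an imine.

The two reactants differ at a single position, the group on N2. In the 3-methoxyphenyl member a benzene ring is bonded to N2 directly through a ring carbon, and a methoxy group stands on that ring, meta to the carbon that bears N2. In the benzyl member a methylene carbon stands between N2 and an unsubstituted phenyl ring. The rest of the drawing is common to both members. B1 is a boron with three hydrogens, one of them H1, and it is bonded to N2. N2 bears the formal positive charge and B1 the formal negative charge. C8 carries two methyl groups and is joined to N2 by a double bond. In both reactions the H1-C8 bond forms and the B1-H1 bond breaks, while C8-N2 drops to a single bond. The changed group sits on N2, next to B1 and C8, the two atoms between which H1 passes. Each product is a neutral molecule in which N2 carries the member's group, a boron with two hydrogens as drawn, and C8, which now bears the former H1 and the two methyl groups.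

Which barrier is the lower is said only for gaps over 1.0 kcal/mol; all barriers here are electronic energies from one level, B3LYP-D3(BJ)/def2-SVP; either member's barrier starts from the reactant at its lowest located minimum; both media use one set of geometries, optimised in the gas phase.

The barriers in the gas phase are 25.7 kcal/mol for the 3-methoxyphenyl member and 27.2 kcal/mol for the benzyl member; between the two lies a gap of 1.5 kcal/mol, the 3-methoxyphenyl member being the lower.

The 3-methoxyphenyl member comes to a barrier of 27.3 kcal/mol in a conductor-like polarizable continuum model of toluene, the benzyl member to one of 28.6 kcal/mol; the gap is 1.3 kcal/mol, and the lower barrier is the 3-methoxyphenyl member's.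

The 3-methoxyphenyl member's barrier moves by +1.6 kcal/mol from the gas phase to the conductor-like model of toluene, the benzyl member's by +1.4 kcal/mol; with its sign, as the benzyl member's barrier less the 3-methoxyphenyl member's, the gap reads +1.5 kcal/mol and then +1.3 kcal/mol: a move of 0.2 kcal/mol.

With 115 pairs of 80 reactions of this class counted, the same change of medium moves a barrier by 1.4 kcal/mol in the median and a pair's gap by 0.3 kcal/mol, sizes without sign; eight of ten gaps move by 0.6 kcal/mol or less; 75 of the pairs have a gap that is called in the gas phase: in the conductor-like model of toluene the order is kept in 71 of these, turned round in none and too close to call in 4; this pair is one of those counted.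

As for a further pair of this class, the gap in the gas phase stands for the gap in the conductor-like model of toluene, give or take 0.6 kcal/mol in eight cases of ten; a single barrier is another matter: its median move, 1.4 kcal/mol, is at least twice the gap's, 0.3 kcal/mol; how true the continuum model is lies outside these numbers.

Here the gap moves by 0.2 kcal/mol, which is within the allowance of 0.6 kcal/mol; the order of the two holds, with the 3-methoxyphenyl member the lower in the gas phase as in the conductor-like model of toluene.

How often such an estimate holds was counted on some computed cases of the class; for further cases it may hold less often.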